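Student: In `CC(C[C@@]1(N([C@H]([CH:1]C1)c1sccc1)C(c1ccc(cc1)C(F)(F)F)=O)C(=O)NC)C.[CH:7](=[CH2:4])C(OC)=O>>[CH2:4]([CH:7]C(=O)OC)[C@@H:1]1C[C@](CC(C)C)(N([C@H]1c1sccc1)C(c1ccc(C(F)(F)F)cc1)=O)C(NC)=O`, which bonds change, and what is the barrier?

Tutor: Let us read the drawing together. One bond forms, C1-C4, and no drawn bond breaks. C4-C7 is the double bond of the methyl acrylate, and in the product it falls to a single bond. The drawing shows an addition of a carbon radical to an alkene bearing an acceptor group.

Now look at what surrounds the reacting atoms. The substrate has a five-membered ring that contains one nitrogen. C1 is a ring carbon with one hydrogen and an unpaired electron, and in the product C7 carries the unpaired electron. One neighbour of C1 is a ring methylene, and the other is the ring carbon that bears the thiophene ring. C4 is the methylene end of the alkene, and C7 bears the ester group.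

That leaves three open questions. How far apart are C1 and C4 in the transition structure? How much has C4-C7 changed there? And how large is the barrier?

The saddle point shows C1-C4 at 2.30 Å at the saddle and a C4-C7 distance of 1.35 Å in the transition state. Beside that picture, the same alkene bond comes to a C4-C7 distance of 1.33 Å in the path's first minimum and a C4-C7 distance of 1.49 Å in the path's last minimum. The new bond itself comes to a C1-C4 distance of 1.56 Å at the product end of the path.

Now for the energies: the measure is gas-phase electronic energy, from the complex of the two partners. The energies and geometries come from the neural network potential OrbMol v2. The climb comes out as a barrier of 6.1 kcal/mol. And where does the step finish? For the whole step, the calculation returns a reaction energy of -22.6 kcal/mol, from start to end of the path. The barrier starts from a single conformer and arrangement of the partners, and a lower one may exist. The potential stands in for ωB97M-V/def2-TZVPD.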